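The step as drawn is `C#C[NH:9][O:8][CH3:1]>>C#C[N@H+:9]([O-:8])[CH3:1]`; on the reacting atoms, an ethynyl group and one hydrogen sit on N9, and O8 stands between N9 and the methyl carbon C1. In this step, as in every member of its class, a carbon-nitrogen bond forms and a carbon-oxygen bond breaks; the members are steps that start from one molecule, all from two public data sets and recomputed here. For the class it counts which bonds change and which of them share an atom, nothing else in the molecule; no member has more than 10 non-hydrogen atoms. The reactant, `C#C[NH:9][O:8][CH3:1]`, is an open chain of five non-hydrogen atoms with no formal charge on any of them. The ethynyl group ends in a carbon bearing one hydrogen, and a triple bond joins that carbon to the one on N9. N9 has three bonds and O8 two, and C1 carries three hydrogens. C1-O8 breaks and C1-N9 forms in this step, which carries the methyl group from O8 to the neighbouring N9. The product, `C#C[N@@H+:9]([CH3:1])[O-:8]`, has C1 as a new substituent on N9, which now bears four different substituents and a formal positive charge, while O8, left with its single bond to N9, bears a formal negative charge. N9 is a stereocentre, and the drawing gives one configuration of it. Measured from the minimum at the reactant end of the path, the two barriers share one level, B3LYP-D3(BJ)/def2-SVP, which also gave geometries and harmonic frequencies; the gas counts as ideal, 1 atm, 298.15 K; in this class one molecule passes through the saddle point. From electronic to Gibbs free energy a barrier adds three changes: zero-point energy, thermal enthalpy, and entropy times minus the temperature. The electronic barrier of this step, 81.7 kcal/mol, becomes 79.9 kcal/mol in free energy: the correction amounts to -1.8 kcal/mol. Counted over 111 of the class's steps, the correction has a median of -1.6 kcal/mol; the middle four fifths reach from -2.4 kcal/mol to -0.5 kcal/mol; the step told here lies inside that range. An estimate for a further step of the class: its electronic barrier with 1.6 kcal/mol taken off, give or take 1.1 kcal/mol; at least four counted steps in five bear that out. Here: 80.1 kcal/mol with the median correction, 79.9 kcal/mol by the calculation: 0.2 kcal/mol apart, inside the margin.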